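Notes to self on one step, worked from the drawing: `CCOC(=O)/[CH:9]=[CH:7]/C=C(\C)CCC=C(C)C.C1[CH:8]=[CH:4][CH:5]=[CH:2]1.FC(F)(F)c1cc(NC(=S)Nc2cc(C(F)(F)F)cc(C(F)(F)F)c2)cc(C(F)(F)F)c1>>CCOC(=O)[C@@H:9]1[C@@H:7](/C=C(\C)CCC=C(C)C)[C@H:8]2C[C@@H:2]1[CH:5]=[CH:4]2.FC(F)(F)c1cc(NC(=S)Nc2cc(C(F)(F)F)cc(C(F)(F)F)c2)cc(C(F)(F)F)c1`. The ester group sits directly on C9. C7 carries the unsaturated side chain, whose nearest double bond bears a methyl group and a carbon chain that closes with a second alkene. In the cyclopentadiene, C8 and C2 are both bonded to the ring methylene carbon, and C4 and C5 lie between them on the other side of the ring. The diaryl thiourea appears in identical form on both sides of the arrow; each of its aryl rings carries two trifluoromethyl groups, and each of its nitrogens keeps its hydrogen.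

The drawing shows a Diels-Alder reaction of an unsaturated carbonyl compound with a thiourea beside it.

Reading across the arrow: C7-C8 forms, and C9-C2 forms. C9-C7 drops to a single bond, C8-C4 drops to a single bond, and C5-C2 drops to a single bond, while C4-C5 becomes double. In the product the methylene carbon bridges C8 and C2, and the ester and the side chain stay on C9 and C7.

Open questions. With the ester on C9 and the side chain on C7, are the new bonds equally long at the saddle point? How high is the barrier, and where does the step end? A neural network potential named OrbMol v2 gave both geometries and energies. The potential was fitted to ωB97M-V with def2-TZVPD. A small network trained on like steps at the potential's target DFT level corrected both geometries and energies.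

Lengths come first. For the new bonds, C7-C8 at the transition state, 2.08 Å, is shorter than C9-C2, 2.29 Å. For comparison, the computation finds C7-C8 at 1.56 Å at the end of the path and a C9-C2 distance of 1.57 Å at the product end.

A note for later: the Wiberg bond orders were taken from GFN2-xTB. How far has each bond changed at the saddle point? The new bonds show a C7-C8 bond order of 0.39 at the transition state and a C9-C2 bond order of 0.27. The alkene bond bearing the ester has a C9-C7 bond order of 1.37. The ring bonds of the cyclopentadiene have a C8-C4 bond order of 1.41, a C4-C5 bond order of 1.42 and a C5-C2 bond order of 1.47.

Now the energies.

Barriers count from the minimum at the start of the path, in gas-phase electronic energy; at the start of the path the molecules form one complex.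

How high is it, then? This step has a barrier of 22.2 kcal/mol. And where does it finish? The calculation closes the step with an energy of reaction of -17.8 kcal/mol from the first minimum to the last, with the products together as one complex. Just one starting arrangement and conformer of the partners was followed. Not drawn is a hydrogen bond at all three points, from a hydrogen on nitrogen of the diaryl thiourea to a carbonyl oxygen. The carbonyl group on the alkene lies under the diene (endo), and the other approach is not told here.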